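Question: for the rearrangement `C/[C:9](=[N:4]\O)[C@@H:1]1O[CH2:8]1>>C[C:9]1=[CH:1]O[CH2:8][N:4]1O`, how high is the barrier, how long are the two changing sigma bonds at the saddle point, and where does the saddle point lie between the two sides?

A forecaster was shown the drawn structures, the list of bonds that change, the level and the medium; it was shown no number of the calculation. The reactant `C/[C:9](=[N:4]\O)[C@@H:1]1O[CH2:8]1` carries a three-membered ring made of C1, C8 and an oxygen atom, and C1 is bonded to the oxime carbon C9. The product `C[C:9]1=[CH:1]O[CH2:8][N:4]1O` is a five-membered ring. Between these two pictures C1-C8 breaks and N4-C8 forms. In the drawings C9-N4 drops to a single bond and C9-C1 rises to a double bond. The four reacting atoms C1, C8, N4 and C9 make up a ring of four atoms at the transition state.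

The forecaster reasoned that the ring oxygen would support the cleavage of the carbon-carbon bond with its lone pairs. It reasoned that charge developing on C1 would be spread over C9 and N4. The forecaster argued that the methylene carbon C8 would be taken up directly by the nitrogen lone pair. The forecaster held that cutting a carbon-carbon bond inside the small ring should remain costly, and that giving up the carbon-nitrogen double bond should add to the cost. It thought that the opening of the small ring and the new sigma bond to nitrogen would give some of this back, so it expected the barrier to stay high all the same. For the geometry the forecaster expected the breaking bond to be considerably stretched and the forming bond to be still long. The forecaster judged that the two events would show roughly equal progress, and it concluded that the saddle point should be central.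

Now the geometry of the calculation. The calculation gives C1-C8 measuring 1.45 Å in the reactant as the data set optimised it and N4-C8 measuring 1.45 Å in the product as the data set optimised it. At the saddle point it gives lengths of 2.33 Å for N4-C8 and 1.94 Å for C1-C8 at the transition state, with a single imaginary frequency of 613i cm-1. For what follows, bond orders are Wiberg bond orders in the IAO basis and charges are IAO charges, at B3LYP-D3(BJ)/def2-SVP on the data set's geometries. The calculation finds a bond order of 0.48 for C1-C8 at the transition state and a bond order of 0.26 for N4-C8. The two bonds of the conjugated fragment show a bond order of 1.26 for C9-C1 and a bond order of 1.58 for C9-N4. On how far each sigma bond has come: C1-C8 has made 52% of its change in bond order, and N4-C8 has made 25% of its change in bond order. C1-C8 is further along than N4-C8 at the transition state. The progress of the two events is thus less equal than the forecaster expected. On average the two forming and breaking bonds stand at 39% of their change in bond order at the transition state.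

The energies need a convention: the level is ωB97X-D3/def2-TZVP in the gas phase and the energies are given in electronic energy, unless something else is named; a barrier is counted from the reactant as the data set optimised it. The energies at ωB97X-D3/def2-TZVP are those of the data set of Grambow, Pattanaik and Green; the set checked that the motion of the imaginary mode fits the bonds that change and reports no path followed down from the saddle point; bond orders, charges and any energy named at B3LYP-D3(BJ)/def2-SVP are ours, on the data set's geometries. The calculation gives a barrier of 58.8 kcal/mol in electronic energy at ωB97X-D3/def2-TZVP in the gas phase (above the reactant as the data set optimised it). Between the two sides it gives a reaction energy of -6.7 kcal/mol in electronic energy at ωB97X-D3/def2-TZVP in the gas phase (between the two sides as the data set optimised them). For the back reaction it gives a 65.6 kcal/mol reverse barrier in electronic energy at ωB97X-D3/def2-TZVP in the gas phase (above the product as the data set optimised it).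

The verdicts, item by item. On the barrier: the blind forecast of 39.0 kcal/mol for the barrier in electronic energy at ωB97X-D3/def2-TZVP in the gas phase (above the reactant as the data set optimised it) came out 19.8 kcal/mol too low. On the forming bond: the blind forecast of 2.20 Å for N4-C8 at the transition state came out 0.13 Å too short, which counts as a hit. On the breaking bond: the forecast of 2.10 Å for C1-C8 came out 0.16 Å too long. On the position of the saddle point: the blind forecast that the transition state would be central does not hold: the saddle point is early.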